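The forecaster thought first of a saturated carbon shifting within one molecule. Let us put the reactant `N[C:7](=[CH2:4])[NH:5][CH2:3][CH2:1]O` on the board, and next to it the product `N/[C:7]([CH2:4][CH2:1]O)=[NH+:5]/[CH2-:3]`. What can we read off the drawings ourselves? C1 carries the hydroxyl group. In the reactant it is bonded to C3, the methylene group on N5. In the product it is bonded to C4, which was the terminal methylene of the double bond to C7. So C1-C3 breaks and C1-C4 forms. As drawn, C7-C4 drops to a single bond and N5-C7 rises to a double bond. The product drawing puts a formal negative charge on C3 and a formal positive charge on N5. The reacting atoms C1, C3, N5, C7 and C4 make a ring of five at the saddle point.

Now the reasoning from the structures alone. The forecaster reasoned that the product separates charge and should therefore lie high above the reactant. It reasoned that the amino group on C7 could soften that charge but could not remove its cost. From this the forecaster inferred that the transition state would be late, with the old bond largely broken and the new one substantially made. The forecaster pictured the migrating carbon bridging its two partners with poor overlap, and it expected a costly barrier of the kind that goes with forbidden-type alkyl shifts. The forecaster expected the breaking bond to be stretched somewhat beyond the length of the forming one. The hydroxyl group was thought to be a spectator.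

We turn to the geometry at the saddle point, where the calculation gives 2.37 Å for C1-C4 and 2.56 Å for C1-C3 at the transition state. To say how far each bond has changed we need a convention: bond orders are Wiberg bond orders in the IAO basis and charges are IAO charges, at B3LYP-D3(BJ)/def2-SVP on the data set's geometries. The calculation then gives a bond order of 0.38 for C1-C4 at the transition state and a bond order of 0.41 for C1-C3. On the share of each: C1-C4 has made 38% of its change in bond order, and C1-C3 has made 59% of its change in bond order. For the pair we note that on average the two forming and breaking bonds stand at 49% of their change in bond order. The two bonds of the frame show a bond order of 1.46 for C7-C4 and a bond order of 1.23 for N5-C7. The charges the calculation gives are -0.36 e on C3, -0.12 e on C1 and -0.37 e on C4.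

How high does all this stand? A word on conventions: what follows is electronic energy at B3LYP-D3/TZVP in the gas phase wherever nothing else is named, with each barrier counted from the reactant as the data set optimised it on its own. The saddle point and the energies, at B3LYP-D3/TZVP, come from the RGD1 data set, which assigned the saddle point to this reaction with a trained classifier and reports no path followed from it at a DFT level; ours, on the data set's geometries, are the bond orders and charges, at B3LYP-D3(BJ)/def2-SVP. For the forward direction the calculation gives a barrier in electronic energy at B3LYP-D3/TZVP in the gas phase (above the reactant as the data set optimised it on its own) that comes to 75.8 kcal/mol. Between the two sides it gives a reaction energy of 33.1 kcal/mol in electronic energy at B3LYP-D3/TZVP in the gas phase (between the molecules of the two sides, each as the data set optimised it on its own). For the way back it gives a 42.8 kcal/mol reverse barrier in electronic energy at B3LYP-D3/TZVP in the gas phase (above the product as the data set optimised it on its own).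

Now we go through the items one by one. On the forming bond: the blind forecast of 2.10 Å for C1-C4 at the transition state came out 0.27 Å too short. On the breaking bond: the forecast of 2.25 Å for C1-C3 came out 0.31 Å too short. On the position of the saddle point: the blind forecast that the transition state would be late does not hold: the transition state is central. On the height: the blind forecast of 62.0 kcal/mol for the barrier in electronic energy at B3LYP-D3/TZVP in the gas phase (above the reactant as the data set optimised it on its own) came out 13.8 kcal/mol too low.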